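A: Here is the step, a diindolylmethane aldehyde meeting an iron dihydride pincer complex: `c1ccc2c(Cc3[nH]c4ccccc4c3[CH:8]=[O:1])c[nH]c2c1.[FeH2:3]<-1<-2(<-[C-]#[O+])<-[NH:5](CC[P:4]2(C(C)C)C(C)C)CC[P]1(C(C)C)C(C)C>>[FeH+:3]<-1<-2(<-[C-]#[O+])<-[P:4](C(C)C)(C(C)C)CC[NH:5]2CC[P]1(C(C)C)C(C)C.c1ccc2c(Cc3[nH]c4ccccc4c3[CH2:8][O-:1])c[nH]c2c1`.

B: The neural network potential OrbMol v2 produced the energies and structures.

A: Walk me along the drawing, from the benzene ring at the organic end to the metal.

B: That benzene ring is fused to a pyrrole ring, which makes the first indole. A methylene group links this indole to a second indole, and both ring nitrogens carry hydrogen. The second indole bears the formyl group, where C8 is double-bonded to O1 and carries its own hydrogen. The other partner has Fe3 at its centre, with H3a and H3b on it. In the starting complex Fe3 holds carbon monoxide and an amine pincer with two diisopropylphosphino arms. Ethylene links join N5 to P4 and to the other phosphorus, and N5 also carries H5. In the drawing an arrow marks a bond for which the ligand gives both electrons.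

A: Which atoms move?

B: As drawn, C8-H3a forms, and Fe3-H3a breaks. As drawn, the step is a hydride transfer from iron to a carbonyl carbon, which gives an ion pair. In the drawn end, Fe3 is a cation that keeps H3b, while C8 carries the former H3a and an oxygen anion.

A: Which spin state do we take?

B: All three points were computed with paired spins, as a singlet.

A: How do the partners lie in the starting form?

B: At the start the two molecules lie together as one complex. No bond lengths are given for the start and the end, as too few were checked.

A: And at the top of the barrier?

B: C8-H3a is 1.54 Å at the top of the barrier, and at the top of the barrier Fe3-H3a reads 1.73 Å. O1···H5 is 1.71 Å at the top of the barrier, and N5-H5 is 1.04 Å at the top of the barrier. O1-C8 is 1.27 Å at the top of the barrier. Around the metal, Fe3-H3b stands at 1.52 Å at the top of the barrier, and Fe3-P4 is 2.22 Å at the top of the barrier. At the top of the barrier Fe3-N5 measures 2.06 Å.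

A: In the final form, does H3a part from Fe3 entirely, and what holds O1?

B: It is not drawn, but at the end H3a is still held by Fe3 as well. The step ends at an ion pair, in which O1 is held by H5 on N5.

A: Now the energies, please.

B: OrbMol v2 imitates ωB97M-V/def2-TZVPD, and a small network taught at that level on like steps corrected its electronic energies.

A: Which energies are these, and counted from where?

B: The scale is gas-phase electronic energy, from the starting minimum. The step faces a 15.7 kcal/mol barrier. One conformer and arrangement of the partners was followed, and a lower one is not ruled out. The step ends 13.2 kcal/mol above its start. That leaves a barrier of 2.5 kcal/mol for the way back. One barrier of the step, forward or back, lies near the error of the method.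

A: Is anything missing from those energies?

B: Zero-point energy is not part of the electronic energies, and a hydrogen moves in this step.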